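Two reactions to keep side by side, the 4-methoxyphenyl member `COc1ccc(-c2ccc(-[c:5]3[n:8][s:4][c:2](=O)[o:9]3)o2)cc1>>COc1ccc(-c2ccc([C:5]#[N+:8][S-:4])o2)cc1.O=[C:2]=[O:9]` and the 3,5-difluorophenyl member `O=[c:2]1[o:9][c:5](-c2ccc(-c3cc(F)cc(F)c3)o2)[n:8][s:4]1>>O=[C:2]=[O:9].Fc1cc(F)cc(-c2ccc([C:5]#[N+:8][S-:4])o2)c1`. The two reactions drawn here belong to one class: read from left to right, each is a loss of carbon dioxide from a 1,3,4-oxathiazol-2-one to a nitrile sulfide.

What stays the same in both members is the five-membered ring and the furan attached to it. That ring holds two carbons, one nitrogen, one sulfur and one oxygen, and one of its carbons carries a carbonyl oxygen outside the ring. By labels, the ring runs C5, N8, S4, C2, O9 and closes back on C5, with the carbonyl oxygen on C2. The bond changes are the same for both members: C5-O9 breaks and S4-C2 breaks, and no new bond forms. In the drawn products, C5-N8 is a triple bond and C2-O9 is one of the two double bonds of carbon dioxide. C2, O9 and the carbonyl oxygen leave as carbon dioxide. The other product is the nitrile sulfide, a three-atom chain of C5, N8 and S4 on the furan, with a formal plus charge on N8 and a formal minus charge on S4.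

The one changed group is the aryl ring on the furan. C5 is bonded to a furan carbon next to the furan oxygen, and the other carbon next to that oxygen carries the aryl ring. In the 4-methoxyphenyl member, the methoxy group stands para to the furan link. In the 3,5-difluorophenyl member, a fluorine stands on each meta position. The aryl ring is attached to no reacting atom and to no neighbour of one: the furan lies between it and C5.

No structure is optimised anew in the solvent model: the geometries are the gas-phase ones; the zero of both barriers is the reactant at its lowest located minimum; a gap is called only where it is larger than 1.0 kcal/mol; the numbers compared are electronic energies at B3LYP-D3(BJ)/def2-SVP. The 4-methoxyphenyl member comes to a barrier of 34.4 kcal/mol in the gas phase, the 3,5-difluorophenyl member to one of 35.4 kcal/mol; the gap, 1.0 kcal/mol, is too close to call. In a conductor-like polarizable continuum model of acetonitrile the barrier is 32.9 kcal/mol for the 4-methoxyphenyl member and 35.4 kcal/mol for the 3,5-difluorophenyl member: the 4-methoxyphenyl member has the lower barrier, by 2.5 kcal/mol. From the gas phase to the conductor-like model of acetonitrile the 4-methoxyphenyl member's barrier moves by -1.5 kcal/mol and the 3,5-difluorophenyl member's by 0.0 kcal/mol; taken as the 3,5-difluorophenyl member's barrier less the 4-methoxyphenyl member's, the gap is +1.0 kcal/mol in the gas phase and +2.5 kcal/mol in the conductor-like model of acetonitrile, a move of 1.5 kcal/mol. Taking the counted pairs of the class together, 189 pairs of 157 reactions, the same change of medium moves a barrier by 1.1 kcal/mol in the median and a pair's gap by 0.5 kcal/mol, sizes without sign; eight of ten gaps move by 1.3 kcal/mol or less; of the 73 pairs whose gap is called in the gas phase, the order in the conductor-like model of acetonitrile is the same in 51, the reverse in none and too close to call in 22; this pair is among those counted. Where a further pair of the class comes in, the gap in the conductor-like model of acetonitrile is usually found within 1.3 kcal/mol of the gap in the gas phase; against a gap's 0.5 kcal/mol, a barrier's own median move is 1.1 kcal/mol: twice as much or more; the 1.3 kcal/mol comes from the spread of the gaps' moves and says nothing of the error of the continuum model. Here the gap moves by 1.5 kcal/mol, which is beyond the allowance of 1.3 kcal/mol; the order of the two is too close to call in the gas phase and called in the conductor-like model of acetonitrile, with the 4-methoxyphenyl member the lower.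

How often such an estimate holds was counted on some computed cases of the class; for further cases it may hold less often.

The gas-phase barriers are better taken from ωB97M-V/def2-TZVP, which on the same geometries gives 41.8 kcal/mol for the 4-methoxyphenyl member and 43.9 kcal/mol for the 3,5-difluorophenyl member. By those values the 4-methoxyphenyl member has the lower barrier.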